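The question: in `CC(=O)[N-:7]/[N+:5](C)=[N:1]/C.COC(=O)[CH:3]=[CH2:8]>>COC(=O)[C@@H:3]1[N:1](C)[N:5](C)[N:7](C(C)=O)[CH2:8]1`, which bonds between the labelled atoms have to be made, which change their order, and how high is the barrier of the step? The step drawn here, read from left to right, is a 1,3-dipolar cycloaddition of an azimine to an alkene.

Two bonds have to be made, N1-C3 and N7-C8. N1-N5 drops to a single bond, and C3-C8 drops to a single bond. Nothing is cut outright, so the two partners end up as one molecule.

The azimine is an open chain of three nitrogens, N1, N5 and N7. N1 is the end joined to N5 by the double bond, and it carries a methyl group. N5, the central nitrogen, carries a second methyl group and the formal positive charge. N7, the other end, is joined to N5 by a single bond, carries the formal negative charge and bears an acetyl group through its carbonyl carbon. The alkene is methyl acrylate. Its C3 bears one hydrogen and the methyl ester group, and its C8 is an unsubstituted methylene end. The pairing as drawn puts N1, the methyl-bearing end of the azimine, on C3, the ester-bearing carbon, and N7, the acetyl-bearing end, on C8. The transition state of this step is endo, with the ester carbonyl group s-cis to the C3-C8 double bond.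

The product carries no formal charges and has a new five-membered ring of three nitrogens and two carbons, in which C3 is a stereocentre.

Both barriers are electronic energies in the gas phase, counted from the complex of the two partners, on geometries from B3LYP-D3(BJ)/def2-SVP. From the separated molecules this step's barrier at B3LYP-D3(BJ)/def2-SVP reads -3.6 kcal/mol: the minus sign means that the saddle point lies below them; they first bind to a complex 10.6 kcal/mol below them, and from that complex the barriers here are counted. One caution: in a basis of this size each partner borrows the other's basis functions once the two are close, which lowers the complex and the transition state by a few kcal/mol against the separated molecules (basis-set superposition). +3.2 kcal/mol: by so much this step's barrier moves from B3LYP-D3(BJ)/def2-SVP, 7.0 kcal/mol, to B3LYP-D3(BJ)/def2-TZVP, 10.2 kcal/mol. The class's own record, 186 steps computed alike: a median move of +2.9 kcal/mol, eight of ten from +2.0 kcal/mol to +3.9 kcal/mol: this step lies inside that span. The barrier at B3LYP-D3(BJ)/def2-SVP with the class's median added came within 1.0 kcal/mol of the barrier at B3LYP-D3(BJ)/def2-TZVP in eight of ten or more of these steps: allow for as much on a next step of the class. For this step the sum is 9.9 kcal/mol and the barrier at B3LYP-D3(BJ)/def2-TZVP 10.2 kcal/mol: 0.3 kcal/mol apart, within the allowance; without the median added the miss is 3.2 kcal/mol; this step is one of the 186 steps counted.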